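Exam question: in the reaction `Brc1ccc([C:1]([CH:5]=[C:4]=[O:9])=[O:3])cc1.C[C:8]#[CH:7]>>C[c:8]1[o:3][c:1](-c2ccc(Br)cc2)[cH:5][c:4](=[O:9])[cH:7]1`, which bonds are made and broken, between which atoms, and what barrier does the calculation give?

The step drawn here, read from left to right, is a [4+2] cycloaddition of an alpha-oxoketene with an alkyne to a 4H-pyran-4-one.

Two bonds have to be made, O3-C8 and C4-C7, and as drawn none breaks outright. The other drawn changes are changes of bond order: O3-C1 drops to a single bond, C5-C4 drops to a single bond, C1-C5 rises to a double bond, and C8-C7 drops from a triple to a double bond.

The first reactant is the alpha-oxoketene. Its ketene chain runs O9, C4, C5, with C4 doubly bonded to both neighbours, and C5 carries one hydrogen. C5 is joined by a single bond to C1, a carbonyl carbon whose oxygen is O3. C1 also carries a phenyl ring with a bromine para to it, and none of the bonds that change lies in that ring.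

The second reactant is propyne, `[CH:7]#[C:8]C`. C7 is the terminal alkyne carbon with its hydrogen, and C8 is the inner alkyne carbon with the methyl group. The carbonyl oxygen O3 attaches to the methyl-bearing C8, and the ketene carbon C4 attaches to the hydrogen-bearing C7.

The product holds one new six-membered ring of one oxygen and five carbons. In it, O3 links C1 and C8, C4 bears O9 as a carbonyl oxygen, C8 keeps the methyl group, C1 keeps the bromophenyl ring, and C5 and C7 keep one hydrogen each.

Geometries from B3LYP-D3(BJ)/def2-SVP; on them electronic energies in the gas phase, barriers from the separated molecules. From B3LYP-D3(BJ)/def2-SVP to ωB97M-V/def2-TZVP this step's barrier goes from 12.0 kcal/mol to 19.6 kcal/mol: by +7.6 kcal/mol. The 127 steps of its class computed alike show +7.4 kcal/mol in the median for that change, eight of ten between +6.1 kcal/mol and +8.2 kcal/mol: this step lies inside that span. Add the class's median to a barrier at B3LYP-D3(BJ)/def2-SVP: in eight of ten or more of these steps the sum lay within 1.3 kcal/mol of the barrier at ωB97M-V/def2-TZVP; on a next step of the class allow for as much. For this step too the sum came within the allowance: 19.4 kcal/mol, 0.2 kcal/mol from its barrier at ωB97M-V/def2-TZVP; with nothing added the two barriers lie 7.6 kcal/mol apart; this step is itself among the 127 steps counted.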